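What sits on the reacting atoms, from the drawing: `[cH:9]1[cH:2][n:7][n:11][cH:5][n:4]1.C1CC1[CH:10]=[CH2:6]>>C1CC1[C@@H:10]1[C@H:2]2[CH:9]=[N:4][C@H:5]([N:11]=[N:7]2)[CH2:6]1`. As drawn, from left to right, this step is a Diels-Alder reaction of an azine with an alkene.

C2 carries one hydrogen and has N7 and C9 as its ring neighbours. C5 also carries one hydrogen, and it stands between two nitrogens, N11 and N4. On the alkene, C10 carries one hydrogen and the cyclopropyl ring, and C6 is a bare methylene end. The azine is a triazine: a six-membered ring of three carbons and three nitrogens, with N7 and N11 adjacent and N4 alone between C5 and C9. It has no substituent, and each ring carbon bears one hydrogen. C2 and C5 lie three ring bonds apart going either way round, through N7 and N11 on one side and through C9 and N4 on the other. The alkene is vinylcyclopropane.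

C2-C10 forms and C5-C6 forms, so the carbon with the cyclopropyl ring joins C2 and the methylene end joins C5. C10-C6 drops to a single bond. In the azine ring, C2-N7 drops to a single bond, N11-C5 drops to a single bond, C9-C2 drops to a single bond and C5-N4 drops to a single bond. N7-N11 rises to a double bond, and C9-N4 rises to a double bond.

What is new in the product is a bicycle: C2 and C5 are bridgeheads, each with its hydrogen and four single bonds, linked by three two-atom bridges. Every atom of both molecules stays in it, and the cyclopropyl ring is intact on C10. The product is drawn with a defined configuration at C10, C2 and C5.

The geometries come from B3LYP-D3(BJ)/def2-SVP; the barriers, electronic energies in the gas phase, count from the separated molecules. -9.1 kcal/mol: by so much this step's barrier moves from B3LYP/def2-SVP, 25.0 kcal/mol, to B3LYP-D3(BJ)/def2-SVP, 15.9 kcal/mol. In its class, 221 steps computed alike, the same change comes to -10.9 kcal/mol in the median and to between -12.2 kcal/mol and -9.5 kcal/mol in eight of ten: this step lies over the upper end of that span. What to allow for on a next step of this class computed alike: 1.4 kcal/mol around the barrier at B3LYP/def2-SVP with the class's median added, as in eight of ten or more of these steps. This step's own sum, 14.1 kcal/mol, misses its barrier at B3LYP-D3(BJ)/def2-SVP by 1.8 kcal/mol: more than the allowance.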